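Start with the azide, `C[N:1]=[N+:3]=[N-:2]`. A methyl group sits on N1, N3 stands in the middle of the chain, and N2 is the open end, with no group on it. Now take the alkyne, `Clc1ccccc1C[C:9]#[CH:8]`. C8 is the end carbon and carries one hydrogen, while C9 carries a methylene group, and that group leads to a benzene ring with a chlorine on the neighbouring ring carbon. Put the two side by side and you have the step as drawn: `C[N:1]=[N+:3]=[N-:2].Clc1ccccc1C[C:9]#[CH:8]>>C[n:1]1[n:3][n:2][c:9](Cc2ccccc2Cl)[cH:8]1`. The step drawn here, read from left to right, is a 1,3-dipolar cycloaddition of an azide to an alkyne.

What must happen? Two bonds form, N1-C8 and N2-C9. The product holds a ring of five atoms, with the methyl group still on N1, the methylene group still on C9 and the hydrogen still on C8. At the saddle point, the reacting atoms N1, N3, N2, C9 and C8 form a ring of five atoms. You get that saddle point, and the minima on both sides, by optimisation at B3LYP-D3(BJ)/def2-SVP. Every other level here is a single point on those structures.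

So how high is the barrier, and how far does the number differ from level to level? And what of the reaction energy? What follows is electronic energy at B3LYP-D3(BJ)/def2-SVP in the gas phase wherever nothing else is named, with each barrier counted from the separated molecules. For this saddle point you get a barrier of 14.9 kcal/mol at B3LYP-D3(BJ)/def2-SVP in the gas phase, in electronic energy, above the separated molecules. The step as a whole comes out with a reaction energy of -76.5 kcal/mol at B3LYP-D3(BJ)/def2-SVP in the gas phase, in electronic energy, between the separate, relaxed molecules of the two sides.

Now change the basis set alone: what does B3LYP-D3(BJ)/def2-TZVP give? That single point yields a barrier of 18.3 kcal/mol at B3LYP-D3(BJ)/def2-TZVP//B3LYP-D3(BJ)/def2-SVP in the gas phase, in electronic energy, above the separated molecules. For the reaction energy, it returns a reaction energy of -68.4 kcal/mol at B3LYP-D3(BJ)/def2-TZVP//B3LYP-D3(BJ)/def2-SVP in the gas phase, in electronic energy, between the separate, relaxed molecules of the two sides. Set this beside the geometry's own level: from B3LYP-D3(BJ)/def2-SVP to B3LYP-D3(BJ)/def2-TZVP//B3LYP-D3(BJ)/def2-SVP the barrier, counted from the separated molecules, rises by 3.4 kcal/mol; both barriers are in electronic energy in the gas phase.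

Next, stay with that basis set and turn to PBE0-D3(BJ)/def2-TZVP. What comes out? This single point brings a barrier of 17.9 kcal/mol at PBE0-D3(BJ)/def2-TZVP//B3LYP-D3(BJ)/def2-SVP in the gas phase, in electronic energy, above the separated molecules. The step as a whole now has a reaction energy of -79.0 kcal/mol at PBE0-D3(BJ)/def2-TZVP//B3LYP-D3(BJ)/def2-SVP in the gas phase, in electronic energy, between the separate, relaxed molecules of the two sides. Again, set it beside the geometry's own level: from B3LYP-D3(BJ)/def2-SVP to PBE0-D3(BJ)/def2-TZVP//B3LYP-D3(BJ)/def2-SVP the barrier, counted from the separated molecules, rises by 3.0 kcal/mol; both barriers are in electronic energy in the gas phase.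

The remaining level is ωB97X-D/def2-SVP, which has the basis set of the optimisation and another functional. Here you find a barrier of 18.9 kcal/mol at ωB97X-D/def2-SVP//B3LYP-D3(BJ)/def2-SVP in the gas phase, in electronic energy, above the separated molecules. The same single point carries a reaction energy of -83.2 kcal/mol at ωB97X-D/def2-SVP//B3LYP-D3(BJ)/def2-SVP in the gas phase, in electronic energy, between the separate, relaxed molecules of the two sides. And the shift? From B3LYP-D3(BJ)/def2-SVP to ωB97X-D/def2-SVP//B3LYP-D3(BJ)/def2-SVP the barrier, counted from the separated molecules, rises by 4.0 kcal/mol; both barriers are in electronic energy in the gas phase.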